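Which groups sit on or next to the reacting atoms of this step, as drawn? `CC(=O)OC[C@@H]1[C@@H](C)[C@@H:5]2[CH:6]=[CH:8][C@H:2]1[C:1](=O)[O:7]2>>O=[C:1]=[O:7].CC(=O)OC[C@@H]1[C@@H](C)[CH:5]=[CH:6][CH:8]=[CH:2]1`.

As drawn, from left to right, this step is a retro-Diels-Alder loss of carbon dioxide from the bicyclic adduct of a 2-pyrone and an alkene.

C2 and C5 each carry one hydrogen and no other substituent. The ring carbon beside C2 bears an acetoxymethyl group, a methylene attached to the oxygen of an acetate ester. The ring carbon beside C5 bears a methyl group.

What is the molecule on the left? It is a bicycle with C2 and C5 as its bridgeheads. Three two-atom bridges join them: C6 and C8 with the double bond between them, the two substituted carbons, and the lactone unit of C1 and O7, in which C1 also bears a carbonyl oxygen.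

What stands on the right? There are two molecules. One is carbon dioxide, made up of C1, O7 and the former carbonyl oxygen. The other is a cyclohexadiene, the six-membered ring that the two carbon bridges form with C2 and C5.

Which bonds are gone? Two bonds break, C2-C1 and C5-O7, the two links between the lactone unit and the bridgeheads.

Which bonds are new? No pair of atoms that is unbonded on the left is bonded on the right. The change lies in bonds that remain: C2-C8 rises to a double bond, C6-C5 rises to a double bond, and O7-C1 rises to a double bond. C8-C6 drops to a single bond, and it links the two double bonds of the diene. C2 and C5, stereocentres on the left, are alkene carbons on the right.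

In this class one molecule becomes two; a single level serves throughout, B3LYP-D3(BJ)/def2-SVP in the gas phase, for geometries and harmonic frequencies too; both reaction energies are differences between the separate, relaxed molecules of the two sides, product side less reactant side; each species counts as an ideal gas at 1 atm, 298.15 K. This step's reaction energy: -2.6 kcal/mol in electronic energy, -18.4 kcal/mol in free energy; the correction is -15.8 kcal/mol. One molecule ends as two, so vibration has turned into free motion: the entropy term alone comes to -13.6 kcal/mol; the rest of the correction, -2.2 kcal/mol, is zero-point energy and thermal enthalpy. Whatever the class, over 8,144 computed steps in which one molecule becomes two, the largest with 24 non-hydrogen atoms, the median correction is -15.1 kcal/mol, four in five from -17.1 kcal/mol to -13.3 kcal/mol; so a step of no known class is estimated by its electronic reaction energy less 15.1 kcal/mol, with 2.0 kcal/mol as the margin. The margin is too narrow for some kinds of splitting, though, which take off about 18 kcal/mol. Among 384 counted steps of this class the median correction is -15.2 kcal/mol; -15.6 kcal/mol to -14.8 kcal/mol holds four in five; this step lies under that range. For a further step of the class: take 15.2 kcal/mol off its electronic reaction energy to obtain the one in free energy; margin 0.4 kcal/mol, as far as that range reaches from the median; both margins are on the correction between the two kinds of energy, neither on the level's own error. On this step, by the count of molecules alone, -2.6 kcal/mol less 15.1 kcal/mol gives -17.7 kcal/mol, 0.7 kcal/mol from the computed -18.4 kcal/mol: inside the count's margin of 2.0 kcal/mol. The class's rule on this step: -2.6 kcal/mol less 15.2 kcal/mol gives -17.8 kcal/mol, 0.6 kcal/mol from the computed -18.4 kcal/mol, outside the class's margin of 0.4 kcal/mol; the nearer estimate is the class's.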